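`COC(O)N[CH2:3][CH2:5][NH2:6]`

C5 of `COC(O)N[CH2:3][CH2:5][NH2:6]` is a methylene carbon that bears the primary amino group N6, and its neighbour C3 is a methylene carbon bonded to a secondary amine nitrogen. The reaction as drawn is `COC(O)N[CH2:3][CH2:5][NH2:6]>>[NH2+:6]=[CH-:5].COC(O)N[CH3:3]`. The steps of one class all share one pattern of changing bonds between the same elements; in this step a carbon-hydrogen bond forms, a carbon-carbon bond breaks, a carbon-hydrogen bond breaks and a carbon-nitrogen single bond becomes a double bond; the members are steps that start from one molecule, taken from two public data sets and computed anew. Of a structure only the changing bonds, and which of them have an atom in common, decide on membership; 10 non-hydrogen atoms is the largest member's size. The reactant is an open chain with two methylene carbons between two nitrogens. The nitrogen on C3 carries one hydrogen and a carbon that bears a hydroxy group, a methoxy group and a hydrogen. H5 starts on C5 and ends on C3: C5-H5 breaks and C3-H5 forms. C3-C5 breaks in the same step, and the chain parts between the two methylene carbons. C5-N6 rises to a double bond. At the saddle point C3, C5 and H5 form a three-membered ring, and N6 lies outside it. One product is `[CH-:5]=[NH2+:6]`, in which C5 bears one hydrogen and a formal negative charge, and N6 bears two hydrogens and a formal positive charge. The other product is `[CH3:3]NC(O)OC`, in which C3 is a methyl carbon with three hydrogens, the former H5 among them. Electronic energies in the gas phase, barriers from the minimum at the reactant end of the path; both levels on geometries from B3LYP-D3(BJ)/def2-SVP. This step's barrier reads 73.9 kcal/mol at B3LYP-D3(BJ)/def2-SVP and 81.6 kcal/mol at ωB97M-V/def2-TZVP, a move by +7.7 kcal/mol. That move has a median of +5.3 kcal/mol in its class (94 steps computed alike) and runs from +0.8 kcal/mol to +9.3 kcal/mol in eight of ten: this step lies inside that span. The barrier at ωB97M-V/def2-TZVP of a next step computed alike is estimated by its barrier at B3LYP-D3(BJ)/def2-SVP with the class's median added, give or take 4.5 kcal/mol: it held in eight of ten or more of these steps. For this step the sum of 73.9 kcal/mol and the median is 79.2 kcal/mol; the barrier at ωB97M-V/def2-TZVP is 81.6 kcal/mol, 2.4 kcal/mol away, within the allowance; without the median the distance is 7.7 kcal/mol. The 94 steps counted include this step.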